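Start with the groups at the reacting atoms in `C[C:1]([CH3:10])=[CH:6][CH-:3][N+:9]#[C:4]C(F)F>>C[C:1](=[CH2:10])/[CH:6]=[CH:3]\[N:9]=[CH:4]\C(F)F`. C4, the nitrile carbon, carries a difluoromethyl group and no hydrogen. C10 is a methyl group on C1, and C1 bears a second methyl group. The step drawn here, read from left to right, is a [1,6] shift of hydrogen from a methyl group, cis to the dipole on the far carbon of the vinyl group, to the nitrile carbon of a C-vinyl nitrile ylide, giving a 2-azatriene. What stands on the left? A nitrile ylide, an open chain with two formal charges: C3 holds the negative charge and one hydrogen, while N9 holds the positive charge and a triple bond to C4. What stands on the right? A neutral azatriene, an open chain running from C10 through C1, C6, C3 and N9 to C4, with N9 doubly bound to C4. Which bonds are new, and which are gone? C4-H10 forms and C10-H10 breaks, as H10 passes from C10 to C4. And the carbon chain? C1-C10 rises to a double bond, C3-C6 rises to a double bond, and C1-C6 drops to a single bond. What sits at the two ends of the product? C10 is a methylene end, and C4 bears the former H10 beside its difluoromethyl group. One set of geometries, optimised at B3LYP-D3(BJ)/def2-SVP, serves both levels; the energies are electronic, in the gas phase; reaction energies are differences between the reactant and the product, each at its lowest located minimum. This step's reaction energy reads -23.2 kcal/mol at B3LYP-D3(BJ)/def2-SVP and -26.0 kcal/mol at ωB97M-V/def2-TZVP, a shift of -2.8 kcal/mol. In this class, with 166 steps counted, the median shift is -4.0 kcal/mol and eight of ten fall between -5.5 kcal/mol and -2.6 kcal/mol; this step, one of those counted, lies inside that span. For a further step of this class, take 4.0 kcal/mol off its reaction energy at B3LYP-D3(BJ)/def2-SVP to estimate the one at ωB97M-V/def2-TZVP, usually to within 1.5 kcal/mol (how far that span reaches from its median); that margin is on the change of level alone. Worked on this step, -23.2 kcal/mol less 4.0 kcal/mol makes -27.2 kcal/mol, where ωB97M-V/def2-TZVP gives -26.0 kcal/mol, 1.2 kcal/mol away, inside the margin; the rule aside, 2.8 kcal/mol separates the value at B3LYP-D3(BJ)/def2-SVP from the value at ωB97M-V/def2-TZVP.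

How often such an estimate holds was counted on some computed cases of the class; for further cases it may hold less often.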